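`CO[C:7]#[CH:4].C1CO[BH:6]O1>>CO/[CH:7]=[CH:4]/[B:6]1OCCO1`

`FC(F)(F)[C:7]#[CH:4].C1CO[BH:6]O1>>FC(F)(F)/[CH:7]=[CH:4]/[B:6]1OCCO1`

Each of the two reactions drawn here, read from left to right, is a hydroboration of an alkyne by a free monomeric borane, boron and hydrogen adding to one side over four centres.

One change separates the two drawings: the methoxy member has a methoxy group on C7 where the trifluoromethyl member has a trifluoromethyl group. Everything else is shared. Each alkyne is terminal: C4 carries a hydrogen, C7 carries the group, and C4-C7 is drawn as a triple bond. In the methoxy member the group is attached through its oxygen; in the trifluoromethyl member it is attached through its carbon, which holds three fluorines. The borane partner is a five-membered ring of one boron, two oxygens and two carbons. Its boron is B6, bonded to both ring oxygens, and H6 is the hydrogen on it. For both reactions: C4-B6 forms, C7-H6 forms, B6-H6 breaks, and C4-C7 ends up drawn as a double bond. Note for later: the changed group sits directly on C7, an atom that gains a bond, and C7 is the neighbour of C4, the atom that takes the boron. Each product is an alkene: C4 bears a hydrogen and the ring through B6, C7 bears the former H6 and the group, and the group and B6 are drawn trans across C4-C7.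

For either member a barrier is the height above the separated molecules; the numbers compared are electronic energies in the gas phase; both levels are asked on one set of geometries, optimised at B3LYP-D3(BJ)/def2-SVP; gaps of 1.0 kcal/mol or less are left uncalled.

At M06-2X/def2-TZVP, the methoxy member has a barrier of 27.3 kcal/mol and the trifluoromethyl member one of 36.6 kcal/mol; the gap is 9.3 kcal/mol, and the lower barrier is the methoxy member's.

For the methoxy member the barrier at ωB97M-V/def2-TZVP is 25.5 kcal/mol, for the trifluoromethyl member it is 36.3 kcal/mol: the two lie 10.8 kcal/mol apart, and the methoxy member has the lower barrier.

Set against M06-2X/def2-TZVP, ωB97M-V/def2-TZVP moves the methoxy member's barrier by -1.8 kcal/mol and the trifluoromethyl member's by -0.3 kcal/mol; taken as the trifluoromethyl member's barrier less the methoxy member's, the gap is +9.3 kcal/mol at M06-2X/def2-TZVP and +10.8 kcal/mol at ωB97M-V/def2-TZVP, a move of 1.5 kcal/mol.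

Across 44 counted pairs of 38 reactions in this class, the same change of level moves a barrier by 0.3 kcal/mol in the median and a pair's gap by 0.2 kcal/mol, sizes without sign; eight of ten gaps move by 0.4 kcal/mol or less; where the gap is called at M06-2X/def2-TZVP, in 26 pairs, the order holds at ωB97M-V/def2-TZVP in 23, turns in none and is too close to call in 3; this pair is among those counted.

As for a further pair of this class, the estimate of the gap at ωB97M-V/def2-TZVP is the gap at M06-2X/def2-TZVP, to within 0.4 kcal/mol in eight cases of ten; against a gap's 0.2 kcal/mol, a barrier's own median move is 0.3 kcal/mol: more, but not twice as much; how true either level is lies outside these numbers.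

Worked on this pair: a move of 1.5 kcal/mol, beyond the 0.4 kcal/mol that eight of ten keep; the order of the two holds, with the methoxy member the lower at M06-2X/def2-TZVP as at ωB97M-V/def2-TZVP.

How often such an estimate holds was counted on some computed cases of the class; for further cases it may hold less often.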